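Start with what the forecaster could see, and what it could not. It saw the drawn structures, the list of bonds that change, and the question. It saw no number of the calculation. You are in the same seat for the moment, so look at the reactant, `C[CH:9]([C:2](=O)O)[CH2:3][O:8]O`. C9 carries a methyl group, the carboxyl carbon C2 and the methylene carbon C3. C3 in turn carries O8, the inner oxygen of a hydroperoxy group. On the other side stand two molecules, `C[CH:9]=[CH2:3]` and `O=[C:2](O)[O:8]O`.

Which bonds must change? C2-O8 forms. C9-C2 breaks, and C3-O8 breaks. C9-C3 rises to a double bond. The reacting atoms C2, C9, C3 and O8 form a ring of four atoms at the transition state.

How did the forecaster reason from there? The forecaster argued that a four-centre rearrangement of this kind should be costly. It reasoned that the orbitals of the breaking bonds and of the forming bond would overlap poorly in so small a ring. The forecaster thought that the carboxyl group could help only through some electrophilic character at C2 toward the incoming oxygen. It reasoned that the methyl group on C9 and the nucleophilic peroxide oxygen would not change that verdict on the cost. The forecaster judged the bonds gained and the bonds given up to be of nearly equal worth, and it concluded that the transition state should sit in the middle. It expected the forming C2-O8 contact to be still long there, and it expected C9-C2 to be clearly stretched beyond a normal single bond.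

The RGD1 data set gives the saddle point and the energies: electronic energies at B3LYP-D3/TZVP in the gas phase, each side as the set optimised it, each molecule on its own. Ours, on the set's geometries, are the bond orders (Wiberg, IAO basis) and the IAO charges, at B3LYP-D3(BJ)/def2-SVP. The set assigned the saddle point to this reaction with a trained classifier, and it reports no path followed from it at a DFT level.

Take the geometry of the four-membered ring before any energy. For the new bond the optimised saddle point has a C2-O8 distance of 1.66 Å at the transition state. On this distance, the forecast of 1.95 Å for C2-O8 came out 0.29 Å too long. What about the carbon-carbon bond that is given up? The same structure shows a C9-C2 distance of 1.96 Å. The forecast of 2.10 Å for C9-C2 came out 0.14 Å too long, which counts as a hit. The third changing bond completes the ring with a C3-O8 distance of 1.92 Å.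

How far has each bond come? In terms of bond order, C2-O8 has made 59% of its change in bond order, and C9-C2 has made 53% of its change in bond order. For the carbon-oxygen bond that is given up, C3-O8 has made 59% of its change in bond order. The bond between the two propene carbons shows a bond order of 1.34 for C9-C3. Averaged, the three forming and breaking bonds have made 57% of their change in bond order on average. Where does that place the saddle point? The blind forecast that the transition state would be central holds: this is a central transition state.

Now the energies. Between the two sides the data set has an 18.9 kcal/mol reaction energy. At this level, the separate products lie further uphill than the forecaster's guess of bonds of nearly equal worth implied. For the way back you find a reverse barrier of 49.2 kcal/mol above the separate products. And how high is the forward climb? The calculation gives a 68.1 kcal/mol barrier above the reactant. Against that height, the blind forecast of 58.0 kcal/mol for the barrier came out 10.1 kcal/mol too low.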